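Note to self on this step, structures before anything else: `COc1c2c(cc(-c3cn(c4c3c(N)ncn4)C3CN(C(=O)[CH:1]=[CH2:4])C3)s2)c(OC)cc1.[N+:3]([O-:2])#[C:9]C1CCCCC1>>c1n(c2c(c1-c1cc3c(OC)ccc(c3s1)OC)c(ncn2)N)C1CN(C1)C(=O)[C@H:1]1[O:2][N:3]=[C:9]([CH2:4]1)C1CCCCC1`. The reaction is a cycloaddition of a nitrile oxide to a terminal alkene. In the substrate, C1 is the alkene carbon bonded to the amide carbonyl, and C4 is the terminal methylene. In the cyclohexyl nitrile oxide, C9 carries the cyclohexyl ring and is triple-bonded to N3. N3 is drawn with a positive charge and carries O2, drawn with a negative one. In the product, C4-C9 and C1-O2 are new bonds, C4-C1 falls to a single bond, and C9-N3 falls to a double bond. The product carries a new five-membered ring. The rest of the substrate is drawn the same on both sides.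

The forecaster was shown the drawings, the bonds that change, the method and the questions, but no number. The forecaster reasoned that one step should close the ring, with no intermediate. The forecaster thought the reaction strongly exothermic and the dipole high in energy. The forecaster concluded that the transition state should be early, with both new bonds long and unequal. The forecaster argued that carbon-carbon bond formation should run ahead. It reasoned that the dipole carbon should have the larger orbital coefficient and that the terminal methylene should be open to approach. The forecaster expected the carbon-oxygen contact to be the looser one, with the amide on C1 adding to that. For the barrier, the forecaster assumed an electronic energy with no entropy penalty. It judged that the amide should lower the alkene acceptor orbital somewhat. It thought the cyclohexyl group should do little to the barrier. The forecaster reasoned that a dispersion contact in the gas phase should lower the barrier slightly.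

Both energies and geometries were obtained with OrbMol v2 (a neural network potential). The potential approximates ωB97M-V with def2-TZVPD. A small network taught on related steps at the potential's target DFT level corrected geometries and energies alike. Numbers mean gas-phase electronic energy, measured from the isolated molecules.

For the height of the step, the calculation returns a 4.1 kcal/mol barrier. The blind guess of 10.0 kcal/mol for the barrier ended up 5.9 kcal/mol too high. The reaction itself carries a -54.1 kcal/mol reaction energy, between the isolated, relaxed molecules of the two sides. A single starting conformer stands behind the barrier.

Now the geometry. GFN2-xTB supplied charges and Wiberg bond orders. Among the bonds present in the reactants, the saddle point shows a bond order of 1.63 for C4-C1 in the transition state, a bond order of 2.09 for C9-N3 and a bond order of 1.36 for N3-O2.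

Next, the new carbon-carbon bond. The computed saddle point shows C4-C9 measuring 2.11 Å. The guess of 2.20 Å for C4-C9 turned out 0.09 Å too long. The same contact shows a bond order of 0.30 for C4-C9. The product has C4-C9 of length 1.51 Å in the path's last minimum.

That leaves the carbon-oxygen bond. The product has C1-O2 at 1.43 Å at the product end of the path. The saddle point shows a bond order of 0.18 for C1-O2 in the transition structure, and its geometry has C1-O2 at 2.31 Å in the transition state. The guess of 2.40 Å for C1-O2 came out 0.09 Å too long.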